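`CO[c:1]1[cH:4][cH:9]o[cH:2]1.C/[CH:7]=[CH:8]/[N+](=O)[O-]`

What does exchanging the methoxy group on C1 of `CO[c:1]1[cH:4][cH:9]o[cH:2]1` for the cyano group of `N#Cc1ccoc1` do to the barrier and the transition state of the cycloaddition with `C/[CH:7]=[CH:8]/[N+](=O)[O-]`?

In both furans the varied group stands on C1, and C1 takes part in neither forming bond. Its neighbour C2 is one end of the new bond C2-C8, which forms to the nitro-bearing carbon C8 of the alkene. Its other neighbour C4 is joined to C9, and C9-C7 forms to the carbon C7 that carries the methyl group. The ring oxygen links C2 and C9, and C4-C1 rises to a double bond in the product, while C1-C2, C4-C9 and C7-C8 drop to single bonds. The reacting atoms form a ring of six atoms, in an endo transition state for both members.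

The forecaster reasoned that the nitroalkene would be the electron-poor partner, and it judged that the barrier would hang on how willing the furan would be to give up electron density. The forecaster expected the methoxy group to donate into the ring and the cyano group to pull density out of it; it concluded that the methoxy member should have the lower barrier. The forecaster reasoned that a donor on the central carbon C1 would help the ends of the fragment only indirectly; it expected this to temper the size of the gap.

Unless something else is named, an energy here is an electronic energy at ωB97M-V/def2-TZVP on geometries from B3LYP-D3(BJ)/def2-SVP in the gas phase, and a barrier is counted from the separated molecules. On the direction of the effect, the blind forecast that the methoxy member would have the lower barrier holds: the barrier in electronic energy above the separated molecules at ωB97M-V/def2-TZVP//B3LYP-D3(BJ)/def2-SVP in the gas phase for the methoxy member, 14.7 kcal/mol, is lower than that for the cyano member, 21.3 kcal/mol. The blind forecast of 3.0 kcal/mol for the gap by which the methoxy member would lie below the other, both barriers taken in electronic energy above the separated molecules at ωB97M-V/def2-TZVP//B3LYP-D3(BJ)/def2-SVP in the gas phase, came out 3.6 kcal/mol too small. In the calculation, the barrier in electronic energy above the separated molecules at ωB97M-V/def2-TZVP//B3LYP-D3(BJ)/def2-SVP in the gas phase of the cyano member lies 6.6 kcal/mol above that of the methoxy member.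

Now the transition states. By bond order is meant the Wiberg bond order in the IAO basis, by charge the IAO charge, at B3LYP-D3(BJ)/def2-SVP. The group on C1 stands beside C2, and the bond to look at is C2-C8. The share of its change in bond order that C2-C8 has made at the transition state of the cyano member, 41%, is larger than that at the transition state of the methoxy member, 29%. On C2 itself, the charge on C2 at the transition state of the methoxy member, 0.05 e, is more negative than that at the transition state of the cyano member, 0.08 e. At the transition state of the methoxy member, C2-C8 is less advanced than C9-C7. Turning to the remaining bond and atoms, the two members are about the same in the share of its change in bond order that C9-C7 has made, the charge on C9, the charge on C7 and the charge on C8, all at the transition state. As for the place of the saddle point on the path, the transition state is central in both members. At the end of the step, the reaction energy in electronic energy between the separate, relaxed molecules of the two sides at ωB97M-V/def2-TZVP//B3LYP-D3(BJ)/def2-SVP in the gas phase for the cyano member, -12.3 kcal/mol, is higher than that for the methoxy member, -20.5 kcal/mol.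

Does the share of the change in bond order at C2-C8 go along with the barrier in this pair?

In this pair the lower barrier in electronic energy above the separated molecules at ωB97M-V/def2-TZVP//B3LYP-D3(BJ)/def2-SVP in the gas phase goes with the smaller share of its change in bond order that C2-C8 has made at the transition state.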